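`[H]/[N:7]=[CH:3]\C.C[N:4]([OH:9])[CH3:2]`

The bonds change in a ring of six atoms at the saddle point: C2, H2, N7, C3, O9 and N4. The whole step is `[H]/[N:7]=[CH:3]\C.C[N:4]([OH:9])[CH3:2]>>C[N:4]=[CH2:2].C[CH:3]([NH2:7])[OH:9]`. One partner is the imine `[H]/[N:7]=[CH:3]\C`, in which N7 is doubly bonded to C3 and C3 carries a methyl group. The other is `C[N:4]([CH3:2])[OH:9]`, in which N4 bears the hydroxyl oxygen O9 and two methyl groups, one of them holding C2 and H2.

Reading round the ring gives the changes one by one. C2-H2 breaks, and H2-N7 forms, so the hydrogen passes from the methyl carbon to the imine nitrogen. N4-O9 breaks, and O9-C3 forms, so the hydroxyl group passes, with its own hydrogen still attached, from nitrogen to the imine carbon. C2-N4 rises to a double bond. C3-N7 drops to a single bond. Two bonds form and two bonds break; the products are the new imine `C=NC` and the amino alcohol `C[CH:3]([NH2:7])[OH:9]`, which carries the amino group and the hydroxyl group on the same carbon, C3.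

The saddle point and the minima on both sides were optimised at B3LYP-D3(BJ)/def2-SVP; every other level enters as a single point on those geometries. Two questions are open. How high is the barrier of this double transfer? And by how much does the number differ when the same structures are evaluated at another level?

A convention comes before any energy: unless something else is named, an energy here is an electronic energy at B3LYP-D3(BJ)/def2-SVP in the gas phase, and a barrier is counted from the separated molecules.

The shifts are taken from the level of the geometries, starting with its own dispersion term. Within the optimisation level itself, at B3LYP-D3(BJ)/def2-SVP, in electronic energy, the D3(BJ) dispersion term lowers the barrier, counted from the separated molecules, by 4.8 kcal/mol. The next level in the series changes both the density functional and the basis set: set against B3LYP-D3(BJ)/def2-SVP, M06-2X/def2-TZVP//B3LYP-D3(BJ)/def2-SVP raises the barrier, counted from the separated molecules, by 14.7 kcal/mol, both in electronic energy in the gas phase. For the remaining level of the series, set against B3LYP-D3(BJ)/def2-SVP, ωB97M-V/def2-TZVP//B3LYP-D3(BJ)/def2-SVP raises the barrier, counted from the separated molecules, by 12.1 kcal/mol, both in electronic energy in the gas phase.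

The barriers themselves come in the same order of levels. In the calculation, on the geometries optimised at B3LYP-D3(BJ)/def2-SVP, the saddle point's and those of the minima on both sides, the barrier in electronic energy above the separated molecules in the gas phase comes to 44.2 kcal/mol at B3LYP-D3(BJ)/def2-SVP, 49.0 kcal/mol at B3LYP/def2-SVP, 59.0 kcal/mol at M06-2X/def2-TZVP and 56.3 kcal/mol at ωB97M-V/def2-TZVP.

What does the exchange of bonds yield in energy between the two sides? The optimisation level gives a reaction energy of -32.5 kcal/mol in electronic energy between the separate, relaxed molecules of the two sides at B3LYP-D3(BJ)/def2-SVP in the gas phase. Leaving out the dispersion term gives a reaction energy of -32.5 kcal/mol in electronic energy between the separate, relaxed molecules of the two sides at B3LYP/def2-SVP//B3LYP-D3(BJ)/def2-SVP in the gas phase. The third level of the series yields a reaction energy of -34.3 kcal/mol in electronic energy between the separate, relaxed molecules of the two sides at M06-2X/def2-TZVP//B3LYP-D3(BJ)/def2-SVP in the gas phase. The series closes with a reaction energy of -33.4 kcal/mol in electronic energy between the separate, relaxed molecules of the two sides at ωB97M-V/def2-TZVP//B3LYP-D3(BJ)/def2-SVP in the gas phase.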